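Read as drawn, the structures place a dimethylboryl group at one end of a three-carbon chain and a phenoxy group at the other: `C[B:3](C)[CH2:9]/[CH:8]=[CH:4]/Oc1ccccc1>>C[B:3](C)[C@H:4](Oc1ccccc1)[CH:8]=[CH2:9]`. The step drawn here, read from left to right, is a 1,3-borotropic shift of an allylboron compound.

Reactant and product are isomers, so every atom of the product is already present in the one reactant. In the reactant, boron B3 carries two methyl groups, and its third bond goes to C9, a methylene carbon. C9 is joined by a single bond to C8, which bears one hydrogen. C8 is joined by a double bond to C4, which bears one hydrogen and the oxygen of the phenoxy group. As drawn, C9 and that oxygen stand on opposite sides of the C8-C4 double bond. The boron atom and the oxygen atom therefore sit on the two ends of the chain, with C8 between them.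

Four bonds change among these atoms. B3-C4 forms and B3-C9 breaks, so the boron atom exchanges one end of the chain for the other. C9-C8 rises to a double bond, and C8-C4 drops to a single bond. The two methyl groups remain on B3, the phenoxy group remains on C4, and each hydrogen remains on its carbon. The six-membered phenyl ring takes part in none of these changes.

What is new in the product is a carbon-boron bond at C4 and a terminal double bond between C8 and the methylene end C9. C4 now bears boron, oxygen, hydrogen and C8, four different groups, and it is drawn with one defined configuration.

Both barriers count from the reactant at its lowest located minimum, at B3LYP-D3(BJ)/def2-SVP, with geometries and harmonic frequencies of that level, as an ideal gas at 298.15 K and 1 atm; in this class one molecule passes through the saddle point. A Gibbs free energy of activation adds to the electronic barrier the changes in zero-point energy, thermal enthalpy and, times minus the temperature, entropy. This reaction's barrier: 16.8 kcal/mol in electronic energy, 20.1 kcal/mol in free energy; the correction is +3.3 kcal/mol. One molecule keeps its translation and nearly all its rotation: the entropy term alone comes to +3.6 kcal/mol. Over 131 counted reactions of the class: a median of +2.8 kcal/mol, +1.4 kcal/mol to +4.1 kcal/mol for four in five; here it lies inside that range. For a further reaction of the class: its electronic barrier plus 2.8 kcal/mol, margin 1.4 kcal/mol: enough in at least four of five counted reactions. 16.8 kcal/mol plus 2.8 kcal/mol makes 19.6 kcal/mol; computed: 20.1 kcal/mol; the gap, 0.5 kcal/mol, lies inside the margin.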